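The one bond to be broken in the reaction `CC(C)[C@@H:1]1[C:8](=O)[CH:6]=[C:7]1Cl>>CC(C)/[CH:1]=[C:7](\Cl)[CH:6]=[C:8]=O` is C8-C1. The step drawn here, read from left to right, is an electrocyclic ring opening of a cyclobutenone to a vinylketene.

The reactant is a four-membered carbon ring that holds a ketone and one double bond. Its ring atoms run C1, C8, C6, C7, and C7 is bonded back to C1. C8 is the carbonyl carbon, doubly bonded to its oxygen, and it stands between C1 and C6. C6 bears one hydrogen and is doubly bonded to C7. C7 bears the chlorine atom. C1 is the one saturated carbon of the ring: it bears one hydrogen and the isopropyl group, and it is the stereocentre of the molecule, drawn with a defined configuration.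

The ring bond C8-C1 breaks, and no bond between two previously unconnected atoms forms. The other three bonds join atoms that stay joined and change only in order: C8-C6 rises to a double bond, C7-C1 rises to a double bond, and C6-C7 drops to a single bond. The carbon-oxygen bond at C8 is drawn double on each side of the arrow.

The product is an open chain, with C8 at one end carrying the oxygen and C1 at the other carrying the isopropyl group. New in it are the ketene unit, in which C8 has double bonds to C6 and to oxygen, and the alkene C1-C7, drawn with the isopropyl group and the chlorine atom on the same side. C1 is no longer a stereocentre.

Both barriers count from the minimum at the reactant end of the path, at B3LYP-D3(BJ)/def2-SVP, with geometries and harmonic frequencies of that level, as an ideal gas at 298.15 K and 1 atm; in this class one molecule passes through the saddle point. A Gibbs free energy of activation adds to the electronic barrier the changes in zero-point energy, thermal enthalpy and, times minus the temperature, entropy. A correction of -2.1 kcal/mol leads from 23.3 kcal/mol in electronic energy to 21.2 kcal/mol in free energy. By itself the entropy term is -0.4 kcal/mol: on one molecule's way to the saddle point, translation and nearly all rotation stay as they were. Four in five of 96 counted reactions of the class show a correction from -2.0 kcal/mol to -1.0 kcal/mol, median -1.4 kcal/mol; here it lies under that range. Among these reactions a correction of -1.4 kcal/mol brought the electronic barrier to the one in free energy, within a margin of 0.6 kcal/mol, in at least four cases in five. Here: 23.3 kcal/mol less 1.4 kcal/mol leaves 21.9 kcal/mol, against 21.2 kcal/mol computed: 0.7 kcal/mol apart, outside the margin.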